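The forecaster could see the structures: the open cation `[CH2:9]=[CH:6][C+]([CH:3]=[CH2:8])c1ccc(OC)cc1`, the cyclic cation `COc1ccc(C2=[CH:3][CH2:8][CH2:9][CH+:6]2)cc1`, and the bonds that change. It could see no energy, no length and no bond order of the calculation. In the reactant, the cationic carbon carries a para-methoxyphenyl group and two vinyl groups, one made of C3 and C8, the other of C6 and C9. C8 and C9 are the two methylene ends. The product is drawn as a five-membered ring that bears the aryl group. Between the two methylene ends the new bond C9-C8 forms, while C3-C8 and C9-C6 each drop to a single bond. The drawn product places a double bond between the aryl-bearing carbon and C3, and the formal charge on C6. The drawings leave open how high the path climbs, how long C9-C8 is at the saddle point, and how the changes are shared out along the path.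

The forecaster pictured a ring closure of a pentadienyl cation. It reasoned that the open cation would be a comfortable one, with its charge spread into the ring and onto the methoxy oxygen. It argued that closure would push the charge onto the unsubstituted secondary carbon C6, where the methoxyphenyl group could no longer donate effectively. The forecaster concluded that a large share of the stabilization would be given up. It expected a barrier above that of an unstabilized pentadienyl cation. The forecaster assumed that bond formation between the two termini would trail the electronic reorganization, so the forming bond should still be long at the saddle point. It judged that the transition state would be central in character.

From here on, energies are given in electronic energy with zero-point energy at ωB97M-V/def2-TZVP//B3LYP-D3(BJ)/def2-SVP in the gas phase, unless something else is named, and a barrier is counted from the reactant at its lowest located minimum. The path has a single stage. How high is the climb? The calculation gives a barrier of 15.5 kcal/mol in electronic energy with zero-point energy above the reactant at its lowest located minimum at ωB97M-V/def2-TZVP//B3LYP-D3(BJ)/def2-SVP in the gas phase. The blind forecast of 22.0 kcal/mol for the barrier in electronic energy with zero-point energy above the reactant at its lowest located minimum at ωB97M-V/def2-TZVP//B3LYP-D3(BJ)/def2-SVP in the gas phase came out 6.5 kcal/mol too high. The closure as a whole has a reaction energy in electronic energy with zero-point energy between the separate, relaxed molecules of the two sides at ωB97M-V/def2-TZVP//B3LYP-D3(BJ)/def2-SVP in the gas phase that comes to -7.0 kcal/mol.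

Turning to the new bond, the optimised structure has C9-C8 measuring 2.07 Å at the transition state. The forecast of 2.15 Å for C9-C8 came out 0.08 Å too long, which counts as a hit. The closure ends with C9-C8 measuring 1.53 Å at the product end of the path.

How far have the changes come at the saddle point? By bond order is meant the Wiberg bond order in the IAO basis, by charge the IAO charge, at B3LYP-D3(BJ)/def2-SVP. Of the two termini, C9 carries -0.18 e on C9 at the reactant end of the path and -0.19 e on C9 at the transition state. Its partner C8 carries -0.18 e on C8 at the reactant end of the path and -0.19 e on C8 at the transition state. Three of the changing bonds show C9-C8 with a bond order of 0.46, C9-C6 with a bond order of 1.43 and C3-C8 with a bond order of 1.43. C9-C8 stands at 44% of its change in bond order. The blind forecast that the transition state would be central holds: the saddle point is central.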